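Let us start with what the forecaster could see, and what not. It had the two drawn structures, the list of bonds that change, the level and the medium; of the calculation it had no number. On the board the reactant is `C#[C:7][C@@H:2](C)[C:6](N)=[O:4]` and the product is `C#[C:7][O:4]/[C:6](N)=[CH:2]/C`. C7 is the inner carbon of the ethynyl group. C2 carries that group, a methyl group and the amide carbon C6, and O4 is the amide oxygen. Going across, C2-C7 breaks and C7-O4 forms. C2-C6 rises to a double bond, and C6-O4 drops to a single bond. The reacting atoms C2, C6, O4 and C7 form a ring of four atoms at the transition state.

The forecaster reasoned that nothing outside the molecule would help the ethynyl group across. It thought that a shift through such a four-atom array should be unfavourable in orbital terms, and it expected only weak relief from the pi system of the ethynyl group. On the energy balance, the forecaster judged that the reactant would be the better bonded side. The forecaster inferred that the transition state should therefore lie toward the product. It expected both partial bonds to be long there, and it expected the forming bond to be the more developed one. The forecaster concluded that the barrier would be very high.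

Now we turn to the optimised saddle point, and we begin with geometry. For the migrating carbon and the oxygen, the structure has C7-O4 measuring 1.45 Å at the transition state. On this contact, the forecast of 1.95 Å for C7-O4 came out 0.50 Å too long. The bond to the old partner comes next, with C2-C7 measuring 1.91 Å. The forecast of 2.10 Å for C2-C7 came out 0.19 Å too long.

How far along is each bond in electronic terms? A word on definitions before we answer: the bond orders are of Wiberg's kind, in the IAO basis and the charges are IAO charges, at B3LYP-D3(BJ)/def2-SVP. Counted that way, C7-O4 has made 75% of its change in bond order at the transition state, and C2-C7 has made 52% of its change in bond order. We also note that on average the two forming and breaking bonds stand at 63% of their change in bond order. As to where the saddle point lies on the path, the blind forecast that the transition state would be late holds: the transition state is late.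

That leaves the height of the climb, and here we need a convention: unless something else is named, an energy here is an electronic energy at M06-2X/def2-TZVP on geometries from B3LYP-D3(BJ)/def2-SVP in the gas phase, and a barrier is counted from the minimum at the reactant end of the path. For this shift the calculation arrives at a barrier in electronic energy above the minimum at the reactant end of the path at M06-2X/def2-TZVP//B3LYP-D3(BJ)/def2-SVP in the gas phase that comes to 91.7 kcal/mol. Set against that number, the blind forecast of 62.0 kcal/mol for the barrier in electronic energy above the minimum at the reactant end of the path at M06-2X/def2-TZVP//B3LYP-D3(BJ)/def2-SVP in the gas phase came out 29.7 kcal/mol too low.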